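What sits on the atoms that react in `Clc1ccccc1[N+:10]#[C-:9].Cl[c:1]1[n:5][n:3][c:11](Cl)[n:8][n:4]1>>Clc1ccccc1[N:10]=[C:9]1[C@@:1]2(Cl)[N:5]=[N:3][C@:11]1(Cl)[N:8]=[N:4]2`? C9 is the terminal carbon of the isocyanide and is bonded only to N10. N10 bears a phenyl ring with a chlorine ortho to the nitrogen. In the six-membered ring of the other molecule, C1 and C11 stand opposite each other. Each of them carries a chlorine, and each lies between two ring nitrogens: N4 and N5 at C1, N3 and N8 at C11.

The step drawn here, read from left to right, is a [4+1] cycloaddition of an isocyanide to a 1,2,4,5-tetrazine.

Which bonds does the drawing change? C9-C1 and C9-C11 form, so two bonds form and none breaks. C1-N4, C1-N5, C11-N3 and N8-C11 drop to a single bond. N3-N5 and N4-N8 rise to a double bond. The drawn product has a double bond at C9-N10.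

How high should the climb be? The forecaster reasoned that the two chlorines would make the ring a ready acceptor of density from the filled orbital on C9. It expected the lone pair on C9 to be nucleophilic and concentrated. The ortho-chlorophenyl group was expected to nudge the barrier up slightly.

What should the whole step release? The forecaster reasoned that two new carbon-carbon bonds and the change from isocyanide to imine would drive the step. It expected the lost carbon-nitrogen pi bonds and the cost of the bridged skeleton to oppose them. The forecaster concluded that these would largely cancel, with the bridgehead chlorines tipping the balance toward release of energy.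

What does the calculation say? Unless something else is named, barriers are counted from the separated molecules and given in electronic energy, in the gas phase, at ωB97M-V/def2-TZVP//B3LYP-D3(BJ)/def2-SVP. For this step the calculation finds a barrier that comes to 13.9 kcal/mol above the separated molecules, in electronic energy at ωB97M-V/def2-TZVP//B3LYP-D3(BJ)/def2-SVP in the gas phase. On the height of the saddle point, the blind forecast of 21.0 kcal/mol for the barrier in electronic energy above the separated molecules at ωB97M-V/def2-TZVP//B3LYP-D3(BJ)/def2-SVP in the gas phase came out 7.1 kcal/mol too high.

Is there another place to start the count? The path itself begins at a minimum of its own, and from there the molecules face a barrier that comes to 19.6 kcal/mol above the complex of the two partners, in electronic energy at ωB97M-V/def2-TZVP//B3LYP-D3(BJ)/def2-SVP in the gas phase. How far apart do the two zeros lie? Counted from the complex of the two partners the barrier in electronic energy at B3LYP-D3(BJ)/def2-SVP in the gas phase is 7.7 kcal/mol higher than counted from the separated molecules. The depth of the complex is no sharp number here: in a double-zeta basis close partners borrow each other's basis functions, and that lowers both the complex and the transition state by a few kcal/mol against the separated molecules.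

What happens when the method changes and the structures stay? Level after level on the same structures (the saddle point and the minima on both sides, from B3LYP-D3(BJ)/def2-SVP), the barrier in electronic energy above the separated molecules in the gas phase reads 9.4 kcal/mol at B3LYP-D3(BJ)/def2-SVP, 11.2 kcal/mol at M06-2X/6-311+G(d,p), 4.1 kcal/mol at PBE0-D3(BJ)/def2-SVP, 12.5 kcal/mol at ωB97X-D/6-311+G(d,p) and 13.9 kcal/mol at ωB97M-V/def2-TZVP. Three of these readings can be set beside the value from the geometry's own method. Of the three, set against B3LYP-D3(BJ)/def2-SVP, M06-2X/6-311+G(d,p)//B3LYP-D3(BJ)/def2-SVP raises the barrier, counted from the separated molecules, by 1.8 kcal/mol; both barriers are in electronic energy in the gas phase. Next, set against B3LYP-D3(BJ)/def2-SVP, ωB97X-D/6-311+G(d,p)//B3LYP-D3(BJ)/def2-SVP raises the barrier, counted from the separated molecules, by 3.1 kcal/mol; both barriers are in electronic energy in the gas phase. Finally, set against B3LYP-D3(BJ)/def2-SVP, PBE0-D3(BJ)/def2-SVP//B3LYP-D3(BJ)/def2-SVP lowers the barrier, counted from the separated molecules, by 5.3 kcal/mol; both barriers are in electronic energy in the gas phase.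

Where does the step lead? The step has a -7.7 kcal/mol reaction energy between the separate, relaxed molecules of the two sides, in electronic energy at ωB97M-V/def2-TZVP//B3LYP-D3(BJ)/def2-SVP in the gas phase. The path shows a -0.9 kcal/mol reaction energy between the minima at the two ends of the path, in electronic energy at ωB97M-V/def2-TZVP//B3LYP-D3(BJ)/def2-SVP in the gas phase. The same path also shows a 2.0 kcal/mol reaction energy between the minima at the two ends of the path, in electronic energy at B3LYP-D3(BJ)/def2-SVP in the gas phase. For the energy of the whole step, the blind forecast of -6.0 kcal/mol for the reaction energy in electronic energy between the separate, relaxed molecules of the two sides at ωB97M-V/def2-TZVP//B3LYP-D3(BJ)/def2-SVP in the gas phase came out 1.7 kcal/mol too high, which counts as a hit.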